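Start with what sits on the reacting atoms of this reaction: `Fc1cc(F)cc([C:4](=[O:8])[SiH3:7])c1>>Fc1cc(F)cc([C:4][O:8][SiH3:7])c1`. On the left, C4 carries three groups: a doubly bonded O8, a silyl group whose silicon is Si7, and a benzene ring. Si7 bears three hydrogens besides its bond to C4, and O8 has C4 as its one neighbour. The step drawn here, read from left to right, is a 1,2-shift of silicon from carbon to oxygen in an acylsilane.

What else does the molecule on the left hold? Look at the six-membered ring. It carries two fluorine atoms, and each stands meta to the ring carbon bonded to C4. Walk around the ring and you meet a ring hydrogen on either side of that carbon, then a fluorine, and one further hydrogen between the two fluorines. The two halves of the ring are therefore the same as drawn.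

Which bonds change? Three bonds change, and all of them lie among C4, O8 and Si7. Si7-C4 breaks. Si7-O8 forms. C4-O8 drops to a single bond.

Does the ring take part? Compare the two sides and you find the ring and both fluorines drawn the same, with C4 still bonded to the same ring carbon. Neither side has a formal charge drawn on it.

And what is new on the right? Silicon is now bonded to oxygen, so O8 links C4 to Si7, and C4 has two neighbours, O8 and the ring carbon. Si7 keeps its three hydrogens.

Both barriers count from the reactant at its lowest located minimum, at B3LYP-D3(BJ)/def2-SVP in the gas phase, with geometries and harmonic frequencies of that level; in this class one molecule passes through the saddle point. Zero-point energy is what a molecule's vibrations keep at absolute zero; a barrier takes in its change from starting point to saddle point. This reaction's barrier: 35.8 kcal/mol in electronic energy, 35.4 kcal/mol with zero-point energy; the correction is -0.4 kcal/mol. Four in five of 81 counted reactions of the class show a correction from -1.1 kcal/mol to -0.4 kcal/mol, median -0.7 kcal/mol. Taking 0.7 kcal/mol off the electronic barrier of each of these reactions gave the one with zero-point energy to within 0.4 kcal/mol in at least four cases in five: the margin to keep. Here: 35.8 kcal/mol less 0.7 kcal/mol leaves 35.1 kcal/mol, against 35.4 kcal/mol computed: 0.3 kcal/mol apart, inside the margin.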